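`N[CH2:9]/[N:3]=[CH:1]/O.[CH4:5]`

Let us start with what sits on the reacting atoms. N3 carries the aminomethyl group through C9, with an amino group on C9, and N3 is double-bonded to C1. C1 bears a hydroxyl group and one hydrogen. The partner is methane, with C5 and its hydrogen H5. The step as drawn is `N[CH2:9]/[N:3]=[CH:1]/O.[CH4:5]>>N[CH2:9][CH:1](O)[NH:3][CH3:5]`.

On the board, C1-C9 forms, N3-H5 forms and C5-N3 forms. C9-N3 breaks and C5-H5 breaks. C1-N3 drops to a single bond.

The forecaster reasoned that methane would bring nothing to help. It thought that the hydroxyl on C1 and the amino group on C9 would be small effects against the cost of breaking a methane bond and a carbon-nitrogen bond in the same event. The forecaster expected that cost to set the barrier. The forecaster expected N3 to reach for C5 as C5 lost H5, so C5-N3 should develop ahead of N3-H5. The forecaster reasoned that H5 would swing onto N3 only once C5 was bound. The forecaster judged that so much reorganisation would place the transition state late. The forecaster concluded that this staggered timing would give a path in two stages.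

Now we follow the path, and two conventions come first. The level is B3LYP-D3(BJ)/def2-SVP in the gas phase and the energies are given in electronic energy, unless something else is named; a barrier is counted from the complex of the two partners. By bond order is meant the Wiberg bond order in the IAO basis.

Put a finger on C9-N3 and C1-C9 at the opening of the stretch. At 1% of the stretch of the path in which the bonds change the electronic energy at B3LYP-D3(BJ)/def2-SVP in the gas phase is 47.4 kcal/mol above the complex of the two partners, with C1-C9 at 2.11 Å (bond order 0.10), N3-H5 at 2.60 Å (0.00), C5-N3 at 3.17 Å (0.01), C9-N3 at 1.54 Å (0.84), C5-H5 at 1.10 Å (0.97).

Which of the bonds moves off first? Along the path C1-C9 lags behind C9-N3, and along the path C1-C9 changes before C5-N3. Bond by bond, C9-N3 is half changed at 33% of the stretch of the path in which the bonds change, and C1-C9 is half changed at 54% of that stretch. On the methane side, C5-H5 is half changed at 82% of that stretch, N3-H5 is half changed at 83% of that stretch, and C5-N3 is half changed at 85% of that stretch. Turning to the pair C5-N3 and N3-H5, the blind forecast that C5-N3 would change before N3-H5 along the path stays open: the calculation does not settle it. The forecast that the path would run in two stages does not hold: the path has a single stage.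

Where does the transition state lie? The transition state comes at 80% of the stretch of the path in which the bonds change. The blind forecast that the transition state would be late does not hold: judged by how far the bond changes have come, the transition state is central.

Here the pair to watch is C5-H5 and N3-H5. At 80% of the stretch of the path in which the bonds change the electronic energy at B3LYP-D3(BJ)/def2-SVP in the gas phase is 90.0 kcal/mol above the complex of the two partners, with C1-C9 at 1.62 Å (bond order 0.79), N3-H5 at 1.29 Å (0.39), C5-N3 at 2.28 Å (0.38), C9-N3 at 2.25 Å (0.10), C5-H5 at 1.22 Å (0.55). The point at 80% of that stretch is not the path's end: its energy stands 91.7 kcal/mol above the minimum at the product end of the path. Across the step the calculation finds a reaction energy of -1.7 kcal/mol in electronic energy between the minima at the two ends of the path at B3LYP-D3(BJ)/def2-SVP in the gas phase.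

How high is the climb? We have a barrier in electronic energy above the complex of the two partners at B3LYP-D3(BJ)/def2-SVP in the gas phase that comes to 90.0 kcal/mol. Right beside it stands a barrier in electronic energy above the complex of the two partners at ωB97M-V/def2-TZVP//B3LYP-D3(BJ)/def2-SVP in the gas phase that comes to 90.6 kcal/mol. On the height, the blind forecast of 98.0 kcal/mol for the barrier in electronic energy above the complex of the two partners at B3LYP-D3(BJ)/def2-SVP in the gas phase lies 8.0 kcal/mol over the calculated value.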